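`CC(C)C/[CH:8]=[CH:6]/[CH2:2][SiH:5](C)C>>CC(C)C[C@H:8]([CH:6]=[CH2:2])[SiH:5](C)C`

`C[SiH:5](C)[CH2:2]/[CH:6]=[CH:8]/c1cccnc1>>C[SiH:5](C)[C@H:8](c1cccnc1)[CH:6]=[CH2:2]`

Read from left to right, both reactions drawn here are of one class: each is a 1,3-silyl shift of an allylsilane.

One group is swapped between the two structures: C8 carries an isobutyl group in the isobutyl member and a pyridine ring in the 3-pyridyl member. The rest of the drawing is shared. Each reactant is an allylsilane. Its silicon, Si5, has two methyl groups and one hydrogen and sits on the methylene carbon C2; C2 is bonded to C6, and C6 is double-bonded to C8. Same bond changes in both reactions: the Si5-C2 bond breaks and the Si5-C8 bond forms. In the same step, C6-C8 drops to a single bond and C2-C6 rises to a double bond. Note the position: the swapped group sits directly on C8, a reacting atom that gains a bond to silicon. In the isobutyl member, a methylene carbon links the branched chain to C8. In the 3-pyridyl member, C8 is bonded to a carbon of the six-membered ring, and one ring carbon separates that carbon from the ring nitrogen. Each product has a terminal double bond between C6 and C2. Its C8 is a stereocentre carrying silicon, hydrogen, C6 and the swapped group.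

The zero of both barriers is the reactant at its lowest located minimum; a gap is called only where it is larger than 1.0 kcal/mol; every barrier below is computed at B3LYP-D3(BJ)/def2-SVP in the gas phase; both kinds of energy rest on the geometries computed at B3LYP-D3(BJ)/def2-SVP, and the harmonic frequencies are computed there too; 298.15 K and 1 atm, ideal gas, are the conditions of the free energies.

The isobutyl member comes to a barrier of 51.3 kcal/mol in electronic energy, the 3-pyridyl member to one of 48.1 kcal/mol, a gap of 3.2 kcal/mol with the 3-pyridyl member as the lower.

The isobutyl member's barrier stands at 51.3 kcal/mol and the 3-pyridyl member's at 48.5 kcal/mol in free energy; the gap is 2.8 kcal/mol, and the lower barrier is the 3-pyridyl member's.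

The change from electronic energy to free energy moves the isobutyl member's barrier by 0.0 kcal/mol and the 3-pyridyl member's by +0.4 kcal/mol; the gap, the 3-pyridyl member's barrier less the isobutyl member's, goes from -3.2 kcal/mol to -2.8 kcal/mol: a move of 0.4 kcal/mol.

With 245 pairs of 186 reactions of this class counted, the same change of the kind of energy moves a barrier by 0.4 kcal/mol in the median and a pair's gap by 0.3 kcal/mol, sizes without sign; eight of ten gaps move by 0.6 kcal/mol or less; where the gap is called in electronic energy, in 158 pairs, the order holds in free energy in 145, turns in none and is too close to call in 13; the count takes in this pair too.

Should a further pair of this class come up, carry the gap over from electronic energy to free energy unchanged and allow 0.6 kcal/mol, which covers eight cases of ten; a barrier by itself moves by 0.4 kcal/mol in the median, more than a gap (0.3 kcal/mol) but less than twice as far; what is counted is what the change of the kind of energy does to a pair's gap, not the error of the harmonic treatment.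

The gap of this pair moves by 0.4 kcal/mol, which lies within the 0.6 kcal/mol that covers eight cases of ten; the order of the two holds, with the 3-pyridyl member the lower in electronic energy as in free energy.

How often such an estimate holds was counted on some computed cases of the class; for further cases it may hold less often.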